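`C[C:5](C)=[C:8](O)/[CH:4]=[C:7](\C)O`

Notes for later, on one step. The chain to follow runs C5, C8, C4, C7. C5 sits at one end, carries two methyl groups and is double-bonded to C8. C8 carries a hydroxyl group and links on to C4, which carries a single hydrogen. C4 is double-bonded to C7. C7 sits at the other end of the chain and carries a methyl group and a second hydroxyl group. As drawn, the step is `C[C:5](C)=[C:8](O)/[CH:4]=[C:7](\C)O>>C[C:5]1(C)[C:8](O)=[CH:4][C@:7]1(C)O`.

Reading across the arrow: the two ends of the chain are joined, C7-C5 forms, so a four-membered ring closes. C8-C5 drops to a single bond, C8-C4 rises to a double bond and C7-C4 drops to a single bond. Both hydroxyl groups stay on their carbons.

The forecaster reasoned that this closure should cost energy: an open chain would become a four-membered ring, and the conjugation of the two double bonds would be lost. It expected the product to lie above the reactant, so the transition state should resemble the product and come late. The forecaster argued that the barrier should be what reopening such a ring needs plus the cost of closing it, softened somewhat by the substituents on both ends of the chain. The forecaster pictured the new bond and the shift of the double bond as one concerted event through a single transition state, so the path should run in one stage.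

Conventions for the energies: barriers are counted from the minimum at the reactant end of the path; unless something else is named they are given in electronic energy, in the gas phase, at B3LYP-D3(BJ)/def2-SVP. For the bonds: charges are IAO charges and bond orders are Wiberg bond orders in the IAO basis.

Now along the path. C7-C5 is the bond to watch: 1% into the stretch of the path in which the bonds change, the electronic energy at B3LYP-D3(BJ)/def2-SVP in the gas phase stands at 23.7 kcal/mol above the minimum at the reactant end of the path; C7-C5 is 2.67 Å long (bond order 0.10). How high is the top? The calculation gives a barrier of 36.6 kcal/mol in electronic energy above the minimum at the reactant end of the path at B3LYP-D3(BJ)/def2-SVP in the gas phase. Beside it stands a barrier of 38.1 kcal/mol in electronic energy above the minimum at the reactant end of the path at ωB97M-V/def2-TZVP//B3LYP-D3(BJ)/def2-SVP in the gas phase. On the height: the blind forecast of 37.0 kcal/mol for the barrier in electronic energy above the minimum at the reactant end of the path at B3LYP-D3(BJ)/def2-SVP in the gas phase came out 0.4 kcal/mol too high, which counts as a hit.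

Where does the transition state lie? The transition state comes at 50% of the stretch of the path in which the bonds change. The blind forecast that the transition state would be late does not hold: judged by how far the bond changes have come, the transition state is central. As for the course of the path, the forecast that the path would run in one stage holds: the path runs in one stage.

C7-C5 again, on the other side of the saddle point: 98% into the stretch of the path in which the bonds change, the electronic energy at B3LYP-D3(BJ)/def2-SVP in the gas phase stands at 19.0 kcal/mol above the minimum at the reactant end of the path; C7-C5 is 1.70 Å long (bond order 0.84). At 98% of that stretch the path is not yet at its end: the energy there lies 7.6 kcal/mol above the minimum at the product end of the path. The step comes with a reaction energy in electronic energy between the minima at the two ends of the path at B3LYP-D3(BJ)/def2-SVP in the gas phase that comes to 11.4 kcal/mol.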